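`Clc1cccc(/[CH:2]=[S+:1]/[O-:3])c1.C[C:5]#[C:7]C(F)F`

Let us begin with what sits around the reacting atoms. C2 carries a hydrogen and an aryl ring with a chlorine in the meta position, and it is double-bonded to S1. S1 bears a positive formal charge, and the O3 attached to it bears a negative one. Across from this molecule stands an alkyne: C5 bears a methyl group and C7 a difluoromethyl group. Here is the whole step on the board: `Clc1cccc(/[CH:2]=[S+:1]/[O-:3])c1.C[C:5]#[C:7]C(F)F>>C[C:5]1=[C:7](C(F)F)[C@H:2](c2cccc(Cl)c2)[S:1][O:3]1`

The step drawn here, read from left to right, is a 1,3-dipolar cycloaddition of a sulfine (a thiocarbonyl oxide) to an alkyne.

Two bonds form, C2-C7 and O3-C5, and a ring of five atoms closes through C2, C7, C5, O3 and S1. C2-S1 drops to a single bond. In the product, C5 and C7 are joined by a double bond.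

How high should the barrier be, going by the structures alone? One would expect the aryl group on C2 to lower the reactivity of the sulfine somewhat. The forecaster judged the alkyne to be only modestly activated. It expected the bending of the linear alkyne to add to the cost. The forecaster reasoned that these points would set the barrier above the complex.

And where should the step end? The forecaster reasoned that trading two pi bonds for two sigma bonds should release a great deal of energy. It expected the lost stabilisation of the sulfine and the weak sulfur-oxygen single bond in the ring to pay part of that back. The forecaster concluded that the step would be clearly downhill.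

Now we need a convention for the numbers: unless something else is named, an energy here is an electronic energy at ωB97M-V/def2-TZVP on geometries from B3LYP-D3(BJ)/def2-SVP in the gas phase, and a barrier is counted from the complex of the two partners. The calculation finds a 21.4 kcal/mol barrier in electronic energy above the complex of the two partners at ωB97M-V/def2-TZVP//B3LYP-D3(BJ)/def2-SVP in the gas phase. On the height of this climb, the blind forecast of 23.0 kcal/mol for the barrier in electronic energy above the complex of the two partners at ωB97M-V/def2-TZVP//B3LYP-D3(BJ)/def2-SVP in the gas phase lies 1.6 kcal/mol over the calculated value and counts as a hit.

What does the kind of energy do to that number? We take one kind at a time. With zero-point energy we have a 21.6 kcal/mol barrier in electronic energy with zero-point energy above the complex of the two partners at ωB97M-V/def2-TZVP//B3LYP-D3(BJ)/def2-SVP in the gas phase. We turn to enthalpy and write a 20.5 kcal/mol barrier in enthalpy above the complex of the two partners at ωB97M-V/def2-TZVP//B3LYP-D3(BJ)/def2-SVP in the gas phase. Going from electronic energy to enthalpy at B3LYP-D3(BJ)/def2-SVP in the gas phase moves the barrier, counted from the complex of the two partners, by 0.9 kcal/mol, which counts as about the same. Free energy brings a 25.1 kcal/mol barrier in free energy (harmonic, 1 atm) above the complex of the two partners at ωB97M-V/def2-TZVP//B3LYP-D3(BJ)/def2-SVP in the gas phase. Going from electronic energy to free energy (harmonic, 1 atm) at B3LYP-D3(BJ)/def2-SVP in the gas phase raises the barrier, counted from the complex of the two partners, by 3.7 kcal/mol.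

The treatment of low modes after Grimme gives each vibration an entropy between that of a harmonic oscillator and that of a free rotor, closer to the rotor the softer the vibration, and it leaves zero-point energy and enthalpy harmonic. With that treatment we write a 23.6 kcal/mol barrier in free energy (low modes after Grimme, 1 atm) above the complex of the two partners at ωB97M-V/def2-TZVP//B3LYP-D3(BJ)/def2-SVP in the gas phase.

Now the other standard state. The harmonic treatment shows a 25.1 kcal/mol barrier in free energy (harmonic, 1 M) above the complex of the two partners at ωB97M-V/def2-TZVP//B3LYP-D3(BJ)/def2-SVP in the gas phase. The low-mode treatment shows a 23.6 kcal/mol barrier in free energy (low modes after Grimme, 1 M) above the complex of the two partners at ωB97M-V/def2-TZVP//B3LYP-D3(BJ)/def2-SVP in the gas phase.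

Where does the step lead? The geometry level gives a reaction energy in electronic energy between the minima at the two ends of the path at B3LYP-D3(BJ)/def2-SVP in the gas phase that comes to -55.8 kcal/mol. We also have a reaction energy in electronic energy between the minima at the two ends of the path at ωB97M-V/def2-TZVP//B3LYP-D3(BJ)/def2-SVP in the gas phase that comes to -50.4 kcal/mol. The blind forecast of -32.0 kcal/mol for the reaction energy in electronic energy between the minima at the two ends of the path at ωB97M-V/def2-TZVP//B3LYP-D3(BJ)/def2-SVP in the gas phase lies 18.4 kcal/mol over the calculated value.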